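How high is the barrier of this step?

The step as drawn: `CC(C)(C)O[C@](Oc1ccccc1)([N@@H+:6]1C[C@@]23CC=CC[C@@]2(CC=CC3)C1)[O-:7].[nH:9]1[c:4](cccc1)=[O:8]>>[OH:7][C@](Oc1ccccc1)(OC(C)(C)C)[N:6]1C[C@]23CC=CC[C@@]2(C1)CC=CC3.[OH:8][c:4]1[n:9]cccc1`. The step is a proton relay via 2-pyridone which converts a zwitterionic tetrahedral adduct into the neutral one.

Reading the drawing comes first. In the substrate one carbon carries a tert-butoxy group, a phenoxy group, O7 with its negative charge, and N6 with its positive charge. N6 also bears H6 and is a ring atom of the fused ring system, which holds two carbon-carbon double bonds. In the pyridone N9 bears H9 and is bonded to C4, and C4 carries O8. Two bonds form, O7-H9 and H6-O8; two break, N6-H6 and N9-H9. O8-C4 becomes a single bond. So each molecule gives up one hydrogen and takes one from the other. In the products N6 and O7 carry no formal charge.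

Open questions for the saddle point: of the two new bonds, which is the shorter one there? Of the two breaking bonds, which is stretched further? And how much bond order sits on each side of each hydrogen?

The forming pair: O7-H9 in the transition state, 1.14 Å, is shorter than H6-O8, 1.51 Å. The breaking pair: N9-H9 at the transition state, 1.37 Å, is longer than N6-H6, 1.09 Å. For scale, the reactants have N6-H6 of length 1.04 Å in the path's first minimum and N9-H9 at 1.05 Å at the path's reactant end. The products have O7-H9 at 0.99 Å in the path's last minimum and H6-O8 at 1.00 Å in the path's last minimum.

Now the bonding itself. Bond orders are Wiberg values, taken from GFN2-xTB. Around H9 the saddle point shows a bond order of 0.52 for O7-H9 in the transition structure and a bond order of 0.34 for N9-H9. Around H6 it shows a bond order of 0.71 for N6-H6 and a bond order of 0.18 for H6-O8. The carbon-oxygen bond of the pyridone has a bond order of 1.39 for O8-C4.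

Now the energy, the question I opened with. The measure is gas-phase electronic energy, from the reactant-side minimum, except where stated; at the start of the path the molecules form a single complex. Behind both geometries and energies stands OrbMol v2 (a neural network potential). The step has a 4.8 kcal/mol barrier. Between the two sides of the drawn step, the computation returns a 0.0 kcal/mol reaction energy between the minima at either end, with the products still together as one complex. The path started from one initial conformer. The potential stands in for ωB97M-V/def2-TZVPD. The energy of the saddle point was lowered by three tenths of a kcal/mol, to agree with DFT on like steps.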